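Which groups sit on the reacting atoms, as drawn? The reaction is `CC(=O)[N-:5][N+:4](C)=[CH2:9].CO[C:8]#[C:2]C>>CO[C:8]1=[C:2](C)[N:5](C(C)=O)[N:4](C)[CH2:9]1`. One partner, `[CH2:9]=[N+:4](C)[N-:5]C(C)=O`, has an acetyl group and a formal negative charge on N5, and a methyl group and a formal positive charge on the neighbouring N4. C9 is a methylene end, joined to N4 by a double bond and carrying two hydrogens. The other partner, `C[C:2]#[C:8]OC`, has a triple bond between C8 and C2 with a different group at each end: a methoxy group on C8 and a methyl group on C2. As drawn, from left to right, this step is a 1,3-dipolar cycloaddition of an azomethine imine to an alkyne.

Which atom meets which? The azomethine imine offers a chain of three atoms, C9, N4 and N5, and the alkyne offers two, C8 and C2. The two ends of the chain are the atoms that react with the alkyne. C9 meets C8, the carbon with the methoxy group. N5 meets C2, the carbon with the methyl group.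

Which bonds change? Two bonds form. The new bond C9-C8 links the methylene end to the methoxy-bearing carbon, and the new bond N5-C2 links the acetyl-bearing nitrogen to the methyl-bearing carbon. C9-N4 drops to a single bond, and C8-C2 drops to a double bond. The nitrogen-nitrogen bond of the azomethine imine stays in place as a single bond.

What does the product look like? As drawn, `CO[C:8]1=[C:2](C)[N:5](C(C)=O)[N:4](C)[CH2:9]1` is a five-membered ring of two nitrogens and three carbons. Its ring atoms, in order, are C9, C8, C2, N5 and N4, and N4 closes back onto C9. C8 and C2 now share the one double bond of the ring. C8 keeps the methoxy group, C2 its methyl group, N5 the acetyl group and N4 its methyl group. C9 is now a ring methylene group, with single bonds to N4 and C8. Both nitrogens carry zero formal charge in the product.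

What becomes of the groups themselves? The acetyl, methoxy and methyl groups each come through the step as they went in. The step joins two molecules into one, with every atom of both partners in the product.

A bond's progress is the share made of its change in Wiberg bond order from end to end of the path; the energies, electronic, in the gas phase, at B3LYP-D3(BJ)/def2-SVP, count from the complex of the two partners. 12.2 kcal/mol is the barrier, -58.0 kcal/mol the reaction energy. The saddle point has C9-C8 at 2.13 Å (bond order 0.32) and N5-C2 at 2.55 Å (bond order 0.18).

25%: so far, on the mean, the two forming bonds have come at the saddle point; over 57 steps of the class, computed alike, the median is 24%, and the middle eight tenths run from 23% to 26%: this step lies at the upper edge of that span, within a point of its end. Up to a reaction energy of -58.7 kcal/mol, their median, these steps make up the more downhill half, with saddle points at a median of 24%; the other half at 25%: within a point of each other: in this class the two halves do not part; this step is of the less downhill half. Beside two other classes computed alike, from the most downhill on, each with its median reaction energy and the median of how far the bonds have come at its saddle points: this step's own class, 57 steps: -58.7 kcal/mol, 24%; 434 steps of the kind a 1,3-dipolar cycloaddition of an azide to an alkene: -21.0 kcal/mol, 35%; 54 steps of the kind an ester pyrolysis (syn elimination of an acid from a carboxylic or carbonic ester): +9.6 kcal/mol, 53%. Within 2 points of the median of this step's class: there lie eight of ten or more of its steps, and so much a next step of the class has to allow for.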